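I start with what is drawn. One partner is a bare fluoride ion, `[F-:3]`. It carries the negative charge and nothing else. The other is fluoromethane, `[CH3:4][F:1]`. Its carbon C4 holds three hydrogens and one fluorine, F1. No other group sits on or next to the reacting atoms.

Now the products: `[F:3][CH3:4]` and `[F-:1]`. The carbon keeps its three hydrogens. The fluorine on it is now F3, and F1 leaves with the charge. So two bonds change. F3-C4 forms. C4-F1 breaks. The whole step is `[F-:3].[CH3:4][F:1]>>[F:3][CH3:4].[F-:1]`. What goes in and what comes out are the same two species, with the fluorines swapped.

My questions. Where on the path does the transition state lie? How long are the two carbon-fluorine contacts at points along the way, and what bond orders go with them? How high is the barrier? Does the path run in one go?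

I need conventions before I read anything. On bonding, bond orders are Wiberg bond orders in the IAO basis. On energies, what follows is electronic energy at B3LYP-D3(BJ)/ma-def2-SVP (with p functions on hydrogen) in a conductor-like polarizable continuum model of acetonitrile wherever nothing else is named, with each barrier counted from the complex of the two partners; the geometries were optimised in that medium too.

I begin on the reactant side and look at both contacts of C4 at once. In the calculation, 25% into the stretch of the path in which the bonds change, the electronic energy at B3LYP-D3(BJ)/ma-def2-SVP (with p functions on hydrogen) in a conductor-like polarizable continuum model of acetonitrile stands at 10.9 kcal/mol above the complex of the two partners; F3-C4 is 2.18 Å long (bond order 0.12), C4-F1 is 1.56 Å long (0.71).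

Next I want the position of the top. By the computed path, the transition state comes at 50% of the stretch of the path in which the bonds change. I look at the two fluorines around C4 at that place: 50% into the stretch of the path in which the bonds change, the electronic energy at B3LYP-D3(BJ)/ma-def2-SVP (with p functions on hydrogen) in a conductor-like polarizable continuum model of acetonitrile stands at 20.8 kcal/mol above the complex of the two partners; F3-C4 is 1.87 Å long (bond order 0.40), C4-F1 is 1.87 Å long (0.40). And for the verdict on position, judged by how far the bond changes have come, the transition state is central.

How do the two bond changes sit along the stretch? For the forming bond, F3-C4 reaches half of its change at 53% of the stretch of the path in which the bonds change. For the breaking bond, C4-F1 reaches half of its change at 47% of that stretch. I leave those two statements as they stand.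

On the shape of the route, the path runs in one stage.

Now the height. The climb comes out as a 20.8 kcal/mol barrier in electronic energy above the complex of the two partners at B3LYP-D3(BJ)/ma-def2-SVP (with p functions on hydrogen) in a conductor-like polarizable continuum model of acetonitrile. Energies recomputed on the same geometries yield a 19.8 kcal/mol barrier in electronic energy above the complex of the two partners at ωB97M-V/def2-TZVP//B3LYP-D3(BJ)/ma-def2-SVP (with p functions on hydrogen) in a conductor-like polarizable continuum model of acetonitrile.

One thing remains. I go to the product end and ask where F1 stands and what holds C4 there. At that end, 96% into the stretch of the path in which the bonds change, the electronic energy at B3LYP-D3(BJ)/ma-def2-SVP (with p functions on hydrogen) in a conductor-like polarizable continuum model of acetonitrile stands at 4.1 kcal/mol above the complex of the two partners; F3-C4 is 1.42 Å long (bond order 0.81), C4-F1 is 2.44 Å long (0.05).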